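Notes to self on `CO/[N:5]=[C:8](\C)[C:9](=O)O>>CO/[N+:5]([C:9](=O)O)=[C-:8]\C`. Start with what sits where in `CO/[N:5]=[C:8](\C)[C:9](=O)O`. N5 carries a methoxy group and is double-bonded to C8. C8 carries a methyl group and the carboxylic acid carbon C9. C9 itself holds a carbonyl oxygen and a hydroxyl group, and neither of those is touched in the step.

In `CO/[N+:5]([C:9](=O)O)=[C-:8]\C` the acid group sits on N5. So C9-C8 breaks and C9-N5 forms: the acid carbon shifts from one end of the double bond to the other. N5 is then drawn with a formal positive charge and three neighbours, C8 with a formal negative charge and only the methyl group besides N5. At the saddle point the reacting atoms N5, C8 and C9 form a ring of three atoms.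

Questions to keep open. How high is the climb for moving C9 across? How much does that number move when the level changes while the structures stay put? And what does the dispersion term do to it?

Convention for these notes: energies are given in electronic energy at B3LYP-D3(BJ)/def2-SVP in the gas phase, unless something else is named, and a barrier is counted from the minimum at the reactant end of the path.

For the geometry's own level the calculation gives a barrier of 70.6 kcal/mol in electronic energy above the minimum at the reactant end of the path at B3LYP-D3(BJ)/def2-SVP in the gas phase. For the far end of the path it gives a reaction energy of 46.6 kcal/mol in electronic energy between the minima at the two ends of the path at B3LYP-D3(BJ)/def2-SVP in the gas phase.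

Next, the same name with the dispersion term taken off: the calculation gives a barrier of 70.5 kcal/mol in electronic energy above the minimum at the reactant end of the path at B3LYP/def2-SVP//B3LYP-D3(BJ)/def2-SVP in the gas phase. On that term, at B3LYP-D3(BJ)/def2-SVP, in electronic energy, the D3(BJ) dispersion term moves the barrier, counted from the minimum at the reactant end of the path, by 0.1 kcal/mol, which counts as about the same. The far end here comes with a reaction energy of 47.3 kcal/mol in electronic energy between the minima at the two ends of the path at B3LYP/def2-SVP//B3LYP-D3(BJ)/def2-SVP in the gas phase.

Then the two single-point levels with the other basis set. One of them gives a barrier of 69.2 kcal/mol in electronic energy above the minimum at the reactant end of the path at M06-2X/def2-TZVP//B3LYP-D3(BJ)/def2-SVP in the gas phase, along with a reaction energy of 46.5 kcal/mol in electronic energy between the minima at the two ends of the path at M06-2X/def2-TZVP//B3LYP-D3(BJ)/def2-SVP in the gas phase. Against the starting level, in electronic energy in the gas phase, the change from B3LYP-D3(BJ)/def2-SVP to M06-2X/def2-TZVP//B3LYP-D3(BJ)/def2-SVP lowers the barrier, counted from the minimum at the reactant end of the path, by 1.3 kcal/mol.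

The remaining level gives a barrier of 69.3 kcal/mol in electronic energy above the minimum at the reactant end of the path at ωB97M-V/def2-TZVP//B3LYP-D3(BJ)/def2-SVP in the gas phase, along with a reaction energy of 46.1 kcal/mol in electronic energy between the minima at the two ends of the path at ωB97M-V/def2-TZVP//B3LYP-D3(BJ)/def2-SVP in the gas phase. As for its shift, in electronic energy in the gas phase, the change from B3LYP-D3(BJ)/def2-SVP to ωB97M-V/def2-TZVP//B3LYP-D3(BJ)/def2-SVP lowers the barrier, counted from the minimum at the reactant end of the path, by 1.3 kcal/mol.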